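`FC(F)[C:7]1=[CH:4][C@@H:3]2[CH:8]=[CH:5][C@H:6]1[CH2:10][CH2:1]2`

The one substituent on this cage is a difluoromethyl group, and it sits on C7, an alkene carbon doubly bonded to C4 and singly bonded to the bridgehead C6. The other bridgehead, C3, carries hydrogen, as do C4, C5 and C8, and the second double bond of the cage joins C5 and C8. A saturated two-carbon bridge, C10-C1, links the two bridgeheads, and nothing but hydrogen stands on its carbons. The step as drawn is `FC(F)[C:7]1=[CH:4][C@@H:3]2[CH:8]=[CH:5][C@H:6]1[CH2:10][CH2:1]2>>FC(F)[c:7]1[cH:4][cH:3][cH:8][cH:5][cH:6]1.[CH2:10]=[CH2:1]`. The step drawn here, read from left to right, is a retro-Diels-Alder loss of an alkene from a bicyclooctadiene to an arene. Read from the structures, C3-C1 and C6-C10 break, C10-C1 rises to a double bond and leaves as ethylene, and the six carbons C7, C4, C3, C8, C5 and C6 remain as the arene ring, with the difluoromethyl group still on C7.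

The forecaster reasoned that the new ring and the release of the cage should drive the fragmentation. It thought the cost would lie in two single bonds lost against one new pi bond in ethylene. The forecaster judged that this balance should leave the step downhill in electronic energy. It expected the group on C7 to change barrier and reaction energy only marginally. The forecaster pictured both bonds stretching in one motion, and it reasoned that this stretching should set the height of the barrier.

One saddle point can carry several numbers under the name of barrier, and the convention has to come first. What follows is electronic energy at ωB97M-V/def2-TZVP on geometries from B3LYP-D3(BJ)/def2-SVP in the gas phase wherever nothing else is named, with each barrier counted from the reactant at its lowest located minimum. For this saddle point the calculation finds a barrier of 35.9 kcal/mol in electronic energy above the reactant at its lowest located minimum at ωB97M-V/def2-TZVP//B3LYP-D3(BJ)/def2-SVP in the gas phase. On the height of the climb, the blind forecast of 40.0 kcal/mol for the barrier in electronic energy above the reactant at its lowest located minimum at ωB97M-V/def2-TZVP//B3LYP-D3(BJ)/def2-SVP in the gas phase came out 4.1 kcal/mol too high.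

Other levels can be set on the same structures. Keeping the structures of the saddle point and of the minima on both sides as B3LYP-D3(BJ)/def2-SVP gave them, the barrier in electronic energy above the reactant at its lowest located minimum in the gas phase is 29.3 kcal/mol at B3LYP-D3(BJ)/def2-SVP, 30.3 kcal/mol at B3LYP/6-31G(d), 33.6 kcal/mol at PBE0-D3(BJ)/def2-TZVP and 35.9 kcal/mol at ωB97M-V/def2-TZVP. Read against the geometry's own level, in electronic energy in the gas phase, the change from B3LYP-D3(BJ)/def2-SVP to PBE0-D3(BJ)/def2-TZVP//B3LYP-D3(BJ)/def2-SVP raises the barrier, counted from the reactant at its lowest located minimum, by 4.4 kcal/mol.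

The path closes with a 0.8 kcal/mol reaction energy in electronic energy between the minima at the two ends of the path at ωB97M-V/def2-TZVP//B3LYP-D3(BJ)/def2-SVP in the gas phase. The same two minima have a -4.6 kcal/mol reaction energy in electronic energy between the minima at the two ends of the path at B3LYP-D3(BJ)/def2-SVP in the gas phase. The separated products show a 3.3 kcal/mol reaction energy in electronic energy between the separate, relaxed molecules of the two sides at ωB97M-V/def2-TZVP//B3LYP-D3(BJ)/def2-SVP in the gas phase. The blind forecast of -12.0 kcal/mol for the reaction energy in electronic energy between the separate, relaxed molecules of the two sides at ωB97M-V/def2-TZVP//B3LYP-D3(BJ)/def2-SVP in the gas phase came out 15.3 kcal/mol too low.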